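`C=CC[N+:2](=[CH2:8])[O-:9].C1CC1[CH:4]=[CH2:5]>>C=CC[N:2]1[CH2:8][CH2:5][C@@H:4](C2CC2)[O:9]1`

`C=CC[N+:2](=[CH2:8])[O-:9].FC(F)(F)C(F)(F)[CH:4]=[CH2:5]>>C=CC[N:2]1[CH2:8][CH2:5][C@@H:4](C(F)(F)C(F)(F)F)[O:9]1`

Each of the two reactions drawn here, read from left to right, is a 1,3-dipolar cycloaddition of a nitrone to an alkene.

What stays the same in the cyclopropyl member and the pentafluoroethyl member is the nitrone: N2 carries a formal positive charge, an allyl group, a double bond to the methylene carbon C8 and a single bond to O9, which carries a formal negative charge. The allyl group lies outside the bonds that change and passes unaltered into the product. The partner in each member is a monosubstituted alkene, whose double bond joins the terminal methylene carbon C5 to C4, a carbon bearing one hydrogen and the substituent. In both reactions two new bonds form: C8-C5 joins the methylene end of the nitrone to the methylene end of the alkene, and O9-C4 joins the nitrone oxygen to the substituted alkene carbon. No bond breaks. C8-N2 drops to a single bond, C5-C4 drops to a single bond, and the formal charges on N2 and O9 disappear. The one group that differs sits on C4, an atom on which a new bond forms. In the cyclopropyl member it is a three-membered carbon ring attached through one of its carbons; in the pentafluoroethyl member it is attached through a carbon bearing two fluorines, which is bonded to a carbon bearing three. Each product is a saturated five-membered ring with the atoms N2, C8, C5, C4 and O9 in that order around it, the allyl group on N2 and the varied group on C4.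

The zero of both barriers is the separated molecules; a gap is called only where it is larger than 1.0 kcal/mol; each structure is the one optimised at B3LYP-D3(BJ)/def2-SVP, whatever the level of its energy; every barrier below is an electronic energy in the gas phase.

The barriers at B3LYP-D3(BJ)/def2-SVP are 7.4 kcal/mol for the cyclopropyl member and 2.6 kcal/mol for the pentafluoroethyl member; the pentafluoroethyl member's is the lower by 4.8 kcal/mol.

At ωB97M-V/def2-TZVP one finds a barrier of 12.8 kcal/mol for the cyclopropyl member and of 10.1 kcal/mol for the pentafluoroethyl member; between the two lies a gap of 2.7 kcal/mol, the pentafluoroethyl member being the lower.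

Between B3LYP-D3(BJ)/def2-SVP and ωB97M-V/def2-TZVP the two barriers move by +5.4 kcal/mol (the cyclopropyl member) and +7.5 kcal/mol (the pentafluoroethyl member): the gap (the pentafluoroethyl member's barrier less the cyclopropyl member's) goes from -4.8 kcal/mol to -2.7 kcal/mol and so moves by 2.1 kcal/mol.

Among 153 counted pairs that 197 reactions of the class form, the median size of a barrier's move is 5.3 kcal/mol, that of a gap's move 0.6 kcal/mol; 1.2 kcal/mol or less is the move of eight gaps in ten; among the 94 pairs with a called gap at B3LYP-D3(BJ)/def2-SVP the order is the same at ωB97M-V/def2-TZVP for 70, the other way round for none and too close to call for 24; the count takes in this pair too.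

As for a further pair of this class, the gap at ωB97M-V/def2-TZVP is usually found within 1.2 kcal/mol of the gap at B3LYP-D3(BJ)/def2-SVP; against a gap's 0.6 kcal/mol, a barrier's own median move is 5.3 kcal/mol: twice as much or more; what is counted is what the change of level does to a pair's gap, not the error of either level.

With 2.1 kcal/mol, the move of this pair's gap lies beyond the allowance of 1.2 kcal/mol; the order of the two holds, with the pentafluoroethyl member the lower at B3LYP-D3(BJ)/def2-SVP as at ωB97M-V/def2-TZVP.

How often such an estimate holds was counted on some computed cases of the class; for further cases it may hold less often.

Each member's transition state is the endo one; the exo paths are not compared here.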